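`C=[C:7](C)[C:9](=O)C/[CH:6]=[CH:1]/N`

C9 is a ketone carbon. Bonded directly to it stands C7, the inner alkene carbon of an isopropenyl group, which carries a methyl group and a terminal methylene group. On its other side C9 bears a methylene group, and that methylene group leads to C6, one end of a second alkene. C6 bears one hydrogen, and the other end of that alkene, C1, bears one hydrogen and an amino group. The reaction as drawn is `C=[C:7](C)[C:9](=O)C/[CH:6]=[CH:1]/N>>C=[C:7](C)[C@H:1](N)[C@H:6]1C[C:9]1=O`. A class means here the same pattern of bonds that form, break or change their order, between the same elements; its members are steps of two public data sets, computed anew.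

The reactant is an open chain that holds an enone at one end and an enamine at the other, with a single methylene group between the ketone carbon and the enamine. All four reacting atoms are carbon. C9-C6 forms, a new bond between the ketone carbon and the alkene carbon nearest to it along the chain. C7-C1 forms, a new bond between the isopropenyl carbon and the carbon that bears the amino group. C9-C7 breaks, and the isopropenyl group is no longer attached to the ketone carbon. C1-C6 drops to a single bond. The nitrogen stays on C1 and the oxygen stays on C9. At the saddle point the reacting atoms C1, C6, C7 and C9 form a ring of four atoms.

The product `C=[C:7](C)[C@H:1](N)[C@H:6]1C[C:9]1=O` is a cyclopropanone. Its new ring of three carbons holds C9, C6 and the methylene group that stood between them in the chain. C6 now carries C1 as a side chain on that ring, and C1 bears the amino group, one hydrogen and the isopropenyl group. C1 and C6 are drawn as stereocentres.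

Gas phase, electronic energies, barriers from the minimum at the reactant end of the path; the geometries come from B3LYP-D3(BJ)/def2-SVP. Between M06-2X/def2-TZVP and ωB97M-V/def2-TZVP this step's barrier moves by +1.3 kcal/mol: from 83.9 kcal/mol to 85.2 kcal/mol. Eight of ten of the 256 steps of its class computed alike show a move between -0.4 kcal/mol and +2.1 kcal/mol, with a median of +0.8 kcal/mol: this step lies inside that span. The barrier at M06-2X/def2-TZVP with the class's median added came within 1.3 kcal/mol of the barrier at ωB97M-V/def2-TZVP in eight of ten or more of these steps: allow for as much on a next step of the class. For this step the sum is 84.7 kcal/mol and the barrier at ωB97M-V/def2-TZVP 85.2 kcal/mol: 0.5 kcal/mol apart, within the allowance; taken as it is, the barrier at M06-2X/def2-TZVP misses that at ωB97M-V/def2-TZVP by 1.3 kcal/mol; this step is itself among the 256 steps counted.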